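The question is what happens, bond by bond, on the path of this allylborane adduct from its reactant end to its product end.

The answer starts from the drawing: `CCC[N+:9]([B-:7](Cl)(Cl)[CH2:8][CH:2]=[CH2:5])=[CH2:6]>>CCC[N:9]([B:7](Cl)Cl)[CH2:6][CH2:5][CH:2]=[CH2:8]`. On the left, boron B7 carries two chlorine atoms and the allyl group, which is bound through its methylene end C8, and B7 is also bonded to N9. N9 carries a propyl group and stands double-bonded to the methylene carbon C6. C2 stands next to C8 and is double-bonded to the terminal carbon C5. As drawn, B7 has a formal negative charge and N9 a formal positive charge. On the right, the formal charges are gone: N9 carries the propyl group, B7 and C6, B7 keeps its two chlorine atoms, and C6 is bonded to C5.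

The step drawn here, read from left to right, is a transfer of the allyl group from boron to the imine carbon within the adduct of an allylborane with an imine, over a ring of six, giving an aminoborane.

The atoms C5, C6, N9, B7, C8 and C2 make up that ring of six. C5-C6 forms and C8-B7 breaks. C2-C8 rises to a double bond, while C5-C2 and N9-C6 each drop to a single bond. What the structures leave open is the height of the barrier, the place of the transition state and the order of the two bond changes.

What follows is electronic energy at B3LYP-D3(BJ)/def2-SVP in the gas phase, with each barrier counted from the minimum at the reactant end of the path, wherever nothing else is named. Charges are IAO charges and bond orders are Wiberg bond orders in the IAO basis.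

For C5-C6 and C8-B7, the point at 24% of the stretch of the path in which the bonds change has an electronic energy at B3LYP-D3(BJ)/def2-SVP in the gas phase of 4.5 kcal/mol above the minimum at the reactant end of the path, with 2.27 Å for C5-C6 (bond order 0.26), 1.71 Å for C8-B7 (0.77).

How high is the barrier? The calculation gives a barrier of 6.5 kcal/mol above the minimum at the reactant end of the path, in electronic energy at B3LYP-D3(BJ)/def2-SVP in the gas phase. Beside it stands a barrier of 9.2 kcal/mol above the minimum at the reactant end of the path, in electronic energy at ωB97M-V/def2-TZVP//B3LYP-D3(BJ)/def2-SVP in the gas phase.

Where does the transition state lie? The transition state lies at 40% of the stretch of the path in which the bonds change.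

How far have the forming and the breaking bond come at that saddle point? The two forming and breaking bonds have made 38% of their change in bond order at the transition state, on average: by that measure (under 40% early, over 60% late) it is early; where it lies on the way, in per cent of the stretch, is another measure.

Do C5-C6 and C8-B7 change together or one after the other? Along the path C8-B7 lags behind C5-C6. C5-C6 reaches half of its change at 41% of the stretch of the path in which the bonds change, and C8-B7 reaches half of its change at 58% of that stretch. The path runs in one stage.

Next on the path, for C5-C6 and C8-B7, the point at 74% of the stretch of the path in which the bonds change has an electronic energy at B3LYP-D3(BJ)/def2-SVP in the gas phase of 5.9 kcal/mol below the minimum at the reactant end of the path, with 1.60 Å for C5-C6 (bond order 0.91), 2.19 Å for C8-B7 (0.23).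

The path goes on beyond the point at 74% of that stretch: the energy there is still 14.0 kcal/mol above the minimum at the product end of the path. The step has a reaction energy that comes to -19.9 kcal/mol between the minima at the two ends of the path, in electronic energy at B3LYP-D3(BJ)/def2-SVP in the gas phase.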